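Exam question: follow the step `COC(=O)[C:7](C)=[N+:9]=[N-:5].CO[C:4]#[C:2]C>>COC(=O)[C@:7]1(C)[N:9]=[N:5][C:2](C)=[C:4]1OC` from the reactant end to the product end, naming the bonds that change and giving the height of the barrier.

At the transition state the reacting atoms form a ring of five atoms: C7, N9, N5, C2 and C4. In the diazo compound C7 carries a methyl group and the ester group and is joined to N9, the central nitrogen, which carries a positive formal charge; N5 is the terminal nitrogen, with a negative formal charge. In the alkyne C4 carries a methoxy group and C2 a methyl group. The step drawn here, read from left to right, is a 1,3-dipolar cycloaddition of a diazo compound to an alkyne. Two bonds form: C7-C4 and N5-C2. C4, with its methoxy group, bonds to C7, and C2, with its methyl group, bonds to N5. C7-N9 drops to a single bond. C4-C2, a triple bond on the left, is a double bond in the ring on the right. Read round the drawn product, the ring runs from C7 through N9, N5, C2 and C4 back to C7, with a double bond between N9 and N5 and no formal charges. C7 now holds four single bonds: to the methyl group, the ester group, N9 and C4. The ester carbonyl group on C7 is s-trans at the transition state: its oxygen lies on the side of its bond to C7 away from the double bond C7-N9.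

How the energy runs along this path is what the calculation adds. Unless something else is named, an energy here is an electronic energy at B3LYP-D3(BJ)/def2-SVP in the gas phase and a barrier is counted from the complex of the two partners. Bond orders are Wiberg bond orders in the IAO basis.

For C7-C4 and N5-C2, at 26% of the stretch of the path in which the bonds change, the electronic energy at B3LYP-D3(BJ)/def2-SVP in the gas phase is 24.0 kcal/mol above the complex of the two partners, with C7-C4 at 2.26 Å (bond order 0.23), N5-C2 at 2.36 Å (0.20). Where does the transition state lie? The transition state is reached at 30% of the stretch of the path in which the bonds change. How high is the barrier? In the calculation the step has a barrier of 24.2 kcal/mol at B3LYP-D3(BJ)/def2-SVP in the gas phase, in electronic energy, above the complex of the two partners. Beside it stands a barrier of 24.6 kcal/mol at ωB97M-V/def2-TZVP//B3LYP-D3(BJ)/def2-SVP in the gas phase, in electronic energy, above the complex of the two partners. Is the transition state early or late? Early or late is judged here by the bond orders: on average the two forming bonds have come 26% of their way at the transition state (early under 40%, late over 60%), which makes it early; the place on the way, in per cent of the stretch, is a second measure. Along the path the bonds change in one stage.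

Then, for C7-C4 and N5-C2, at 97% of the stretch of the path in which the bonds change, the electronic energy at B3LYP-D3(BJ)/def2-SVP in the gas phase is 30.8 kcal/mol below the complex of the two partners, with C7-C4 at 1.56 Å (bond order 0.93), N5-C2 at 1.55 Å (1.00). At 97% of that stretch the path is not yet at its end: the energy there lies 12.6 kcal/mol above the minimum at the product end of the path. The step as computed has a -43.4 kcal/mol reaction energy at B3LYP-D3(BJ)/def2-SVP in the gas phase, in electronic energy, between the minima at the two ends of the path.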